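`COc1ccc([C:6]#[N+:9][O-:1])cc1.C[C:3]1=[CH:7]C1>>COc1ccc([C:6]2=[N:9][O:1][C@H:7]3C[C@@:3]23C)cc1`

`[CH:6]#[N+:9][O-:1].C[C:3]1=[CH:7]C1>>C[C@@:3]12C[C@@H:7]1[O:1][N:9]=[CH:6]2`

Read from left to right, both reactions drawn here are of one class: each is a 1,3-dipolar cycloaddition of a nitrile oxide to an alkene.

One thing differs between these two drawings: the group on C6. The 4-methoxyphenyl member has a benzene ring there, with a methoxy group at the para position; the hydrogen member has a plain hydrogen atom there. That group stands directly on C6, an atom that gains a bond in the reaction. In each nitrile oxide, C6 is triple-bonded to N9, which carries a positive charge, and N9 is joined to O1, which carries a negative charge. The partner is the same molecule in both reactions: a methylcyclopropene, a three-membered carbon ring with a double bond between C3 and C7. C3 carries a methyl group, C7 carries a hydrogen, and the third ring atom is a methylene.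

Two bonds form, C6-C3 and O1-C7, and the same two form in both members. C3-C7 drops to a single bond and remains in the ring. C6-N9, a triple bond in the nitrile oxide, is a double bond in the product. Each product has two fused rings: a new five-membered ring of C6, N9, O1, C7 and C3, and the three-membered ring from the alkene, the two sharing C3 and C7. The methyl group stays on C3, and C6 keeps the group it started with.

One set of geometries, from B3LYP-D3(BJ)/def2-SVP, serves both levels; a barrier means, for both members, the height above the separated molecules; which barrier is the lower is said only for gaps over 1.0 kcal/mol; every barrier below is an electronic energy in the gas phase.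

The 4-methoxyphenyl member's barrier stands at 15.2 kcal/mol and the hydrogen member's at 15.5 kcal/mol at M06-2X/def2-TZVP; with 0.3 kcal/mol between the two, the barriers are too close to call.

At ωB97M-V/def2-TZVP one finds a barrier of 12.0 kcal/mol for the 4-methoxyphenyl member and of 13.4 kcal/mol for the hydrogen member: the two lie 1.4 kcal/mol apart, and the 4-methoxyphenyl member has the lower barrier.

From M06-2X/def2-TZVP to ωB97M-V/def2-TZVP the 4-methoxyphenyl member's barrier moves by -3.2 kcal/mol and the hydrogen member's by -2.1 kcal/mol: the gap (the hydrogen member's barrier less the 4-methoxyphenyl member's) goes from +0.3 kcal/mol to +1.4 kcal/mol and so moves by 1.1 kcal/mol.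

Across 865 counted pairs of 961 reactions in this class, by size, the median move is 3.1 kcal/mol for a barrier and 0.2 kcal/mol for a gap, and eight gaps of ten move by 0.6 kcal/mol or less; where the gap is called at M06-2X/def2-TZVP, in 479 pairs, the order holds at ωB97M-V/def2-TZVP in 462, turns in none and is too close to call in 17; this pair is one of those counted.

As for a further pair of this class, the gap at ωB97M-V/def2-TZVP is usually found within 0.6 kcal/mol of the gap at M06-2X/def2-TZVP; the barriers themselves move at least twice as far: 3.1 kcal/mol in the median against 0.2 kcal/mol; none of these numbers says how accurate either level is.

This pair's own move of the gap, 1.1 kcal/mol, lies beyond the 0.6 kcal/mol that covers eight cases of ten; the order of the two is too close to call at M06-2X/def2-TZVP and called at ωB97M-V/def2-TZVP, with the 4-methoxyphenyl member the lower.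

How often such an estimate holds was counted on some computed cases of the class; for further cases it may hold less often.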